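What is joined to what when these two molecules react?

Begin at the reacting atoms in `COC(=O)[C:9](C#N)=[N+:2]=[N-:3].Br[C:4]#[CH:1]>>COC(=O)[C@@:9]1(C#N)[N:2]=[N:3][CH:1]=[C:4]1Br`. C9 of methyl cyanodiazoacetate carries a methyl ester group and a cyano group, and its third neighbour is N2 of the diazo unit, with N3 at the end of that unit. In the alkyne, bromoethyne, C4 carries the bromine and C1 carries a hydrogen. The step drawn here, read from left to right, is a 1,3-dipolar cycloaddition of a diazo compound to an alkyne.

On the left, C9 is doubly bonded to N2 and N2 is doubly bonded to N3, with a formal positive charge on N2 and a formal negative charge on N3. C4 and C1 share a triple bond. On the right stands one neutral molecule, with a five-membered ring of two adjacent nitrogens and three carbons. Two bonds form. The new bond C9-C4 joins the diazo carbon to the bromine-bearing carbon, and the new bond N3-C1 joins the end nitrogen to the hydrogen-bearing carbon. C9-N2 drops to a single bond, and C4-C1 is drawn as a double bond in the ring. No atom leaves either molecule. C9 has four neighbours on the right, the ester carbon, the cyano carbon, N2 and C4, and is drawn as a stereocentre.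

Only the level of the energy changes: the geometries are those of B3LYP-D3(BJ)/def2-SVP; the energies are electronic, in the gas phase; each reaction energy is taken between the separate, relaxed molecules of the two sides. The reaction energy of this step is -42.5 kcal/mol at B3LYP-D3(BJ)/def2-SVP, -44.4 kcal/mol at ωB97M-V/def2-TZVP: the reaction energy shifts by -1.9 kcal/mol. Among the 479 steps counted for this class, the median shift is -2.4 kcal/mol and eight of ten fall between -4.2 kcal/mol and -0.6 kcal/mol; this step is among those counted and lies inside that span. For a further step in this class, take 2.4 kcal/mol off its reaction energy at B3LYP-D3(BJ)/def2-SVP to estimate the one at ωB97M-V/def2-TZVP; the margin is 1.8 kcal/mol, as far as that span reaches from the median; what the margin covers is the shift's spread among the counted steps, not the error of either level. This step by the rule: -42.5 kcal/mol less 2.4 kcal/mol comes to -44.9 kcal/mol; at ωB97M-V/def2-TZVP the calculation gives -44.4 kcal/mol, a gap of 0.5 kcal/mol, inside the margin.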